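Study notes on one diazo ketone, with the groups read off the drawing: `CC[C@@H:2](Cc1ccccc1)[C:4](=O)[CH:8]=[N+:7]=[N-:6]>>CC[C@@H:2](Cc1ccccc1)[CH:8]=[C:4]=O.[N:7]#[N:6]`.

As drawn, from left to right, this step is a Wolff rearrangement.

C4 is a carbonyl carbon with two carbon neighbours, C2 on one side and C8 on the other. C2 is a saturated carbon bearing one hydrogen, an ethyl group and a benzyl group. With C4 as its fourth neighbour, it has four different groups and is a stereocentre as drawn. The phenyl ring of the benzyl group is a six-membered ring, joined to C2 through a methylene, and none of its atoms carries a label. C8 bears one hydrogen and the diazo group. C8 is double-bonded to N7 and N7 is double-bonded to N6, with a formal plus charge on N7 and a formal minus charge on N6. The labelled atoms make one chain: C2, C4, C8, N7, N6.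

One molecule goes in and two come out, so some bonds have to be lost. Two bonds break and one forms. C2-C4 breaks. C2-C8 forms, so the carbon with the ethyl and benzyl groups is now bonded to the carbon that held the diazo group. C8-N7 breaks, which separates N7 and N6 from the carbon skeleton as a molecule of nitrogen, `[N:7]#[N:6]`, with no formal charge on either atom. N7-N6 rises to a triple bond. C4-C8 rises to a double bond. What is new in `CC[C@H:2]([CH:8]=[C:4]=O)Cc1ccccc1` is a ketene unit: C4 now bears just its oxygen and the double bond to C8, and C8 bears its hydrogen and C2.

In this class one molecule passes through the saddle point; level, geometries and harmonic frequencies: B3LYP-D3(BJ)/def2-SVP, gas phase; both barriers count from the reactant at its lowest located minimum.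

The energy that vibrations keep at absolute zero, the zero-point energy, differs between starting point and saddle point: that difference is added.

50.1 kcal/mol in electronic energy, 46.4 kcal/mol with zero-point energy: a correction of -3.7 kcal/mol.

Over 104 counted reactions of the class: a median of -3.6 kcal/mol, -3.9 kcal/mol to -3.3 kcal/mol for four in five.

For a further reaction of the class: its electronic barrier less 3.6 kcal/mol, margin 0.3 kcal/mol: enough in at least four of five counted reactions.

50.1 kcal/mol less 3.6 kcal/mol leaves 46.5 kcal/mol; computed: 46.4 kcal/mol; the gap, 0.1 kcal/mol, lies inside the margin. This step's electronic barrier is better taken from ωB97M-V/def2-TZVP, which on the same geometries gives 41.7 kcal/mol.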